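In `O=C/[CH:6]=[CH:10]/[CH:8]=[CH:1]\[CH:9]=[C:4]=[O:3]>>O=C[C@@H:6]1[C:4](=[O:3])[CH:9]=[CH:1][CH:8]=[CH:10]1`, the bond that has to be made is C4-C6, and no drawn bond has to be broken. As drawn, from left to right, this step is a six-electron ring closure of a dienylketene to a cyclohexa-2,4-dienone. The open-chain reactant runs from a formyl group on C6 through the double bonds C10-C6 and C1-C8 to the ketene unit, in which C4 is doubly bonded to both C9 and O3. C1-C8 is drawn cis, with C10 and C9 on the same side. C6 carries one hydrogen and the formyl group, and C4 carries no hydrogen. The new bond C4-C6 closes a six-membered carbocycle of C6, C4, C9, C1, C8 and C10. C4-C9 drops to a single bond, C1-C8 drops to a single bond and C10-C6 drops to a single bond. C9-C1 rises to a double bond and C8-C10 rises to a double bond. In the product, C4 is a ketone carbon bearing O3, and C6 is a stereocentre bearing hydrogen, the formyl group, C4 and C10. The zero of every barrier is the minimum at the reactant end of the path; barriers are told in electronic energy, at B3LYP-D3(BJ)/def2-SVP; the geometries are those optimised in the gas phase, and a solvent model enters by single-point energies on them. For this step the calculation gives a barrier of 6.4 kcal/mol in the gas phase and of 6.5 kcal/mol in a conductor-like polarizable continuum model of acetonitrile; that makes a shift of +0.1 kcal/mol. Looking at all 67 counted steps of this class, the shift of the barrier has -0.4 kcal/mol as its median and -0.5 kcal/mol to -0.1 kcal/mol as the span of eight in ten; this step, itself counted, lies above that span. For a further step that belongs to this class, to get the barrier in the conductor-like model of acetonitrile, take 0.4 kcal/mol off the one in the gas phase, plus or minus 0.3 kcal/mol, the farthest that the span runs from its median; the margin tells how well the one medium's barrier can stand in for the other's, nothing on the continuum model's accuracy; more than half of the median shift is margin here (0.3 kcal/mol of 0.4 kcal/mol): the direction carries to a further step, the size much less so. Worked through for this step, 6.4 kcal/mol less 0.4 kcal/mol equals 6.0 kcal/mol; the barrier computed in the conductor-like model of acetonitrile is 6.5 kcal/mol; the two lie 0.5 kcal/mol apart, outside the margin; the barrier in the gas phase, left as it is, lies 0.1 kcal/mol from the value computed in the conductor-like model of acetonitrile: nearer than the rule's estimate.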